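A: The step as drawn is `CC[C:7](/[CH:5]=[N:1]/c1ccc(C(=O)OC)cc1)=[N+:4]=[N-:9]>>CC[c:7]1[cH:5][n:1](-c2ccc(C(=O)OC)cc2)[n:9][n:4]1`. C7 carries the ethyl group and the diazo unit, with N4 bonded to C7 and N9 at the end of the chain. C5 stands next to C7, bears one hydrogen and is doubly bonded to N1. N1 carries a benzene ring, and that ring bears the methyl ester group at the para position.

B: What has to change on the way to the product?

A: The end nitrogen N9 reaches the imine nitrogen N1: N1-N9 forms and closes the ring. The ethyl group stays on C7, and the benzene ring stays on N1. The product has a five-membered ring.

A: The step drawn here, read from left to right, is a ring closure of an alpha-diazoimine to a 1,2,3-triazole.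

B: Then the questions are these. How high is the barrier, and which barrier do we mean? What does each kind of energy do to it, from zero-point energy through enthalpy to free energy? What do the treatment of low modes and the standard state do? And where do other levels land on the same geometries?

A: For a start, here the level is ωB97M-V/def2-TZVP//B3LYP-D3(BJ)/def2-SVP in the gas phase, energies are told in electronic energy and a barrier is measured from the minimum at the reactant end of the path, save where something else is named. The calculation gives a barrier that comes to 9.2 kcal/mol in electronic energy above the minimum at the reactant end of the path at ωB97M-V/def2-TZVP//B3LYP-D3(BJ)/def2-SVP in the gas phase.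

B: And once the vibrations enter?

A: Then the step has a barrier that comes to 9.0 kcal/mol in electronic energy with zero-point energy above the minimum at the reactant end of the path at ωB97M-V/def2-TZVP//B3LYP-D3(BJ)/def2-SVP in the gas phase.

B: Thermal terms?

A: Enthalpy brings a barrier that comes to 8.3 kcal/mol in enthalpy above the minimum at the reactant end of the path at ωB97M-V/def2-TZVP//B3LYP-D3(BJ)/def2-SVP in the gas phase. The harmonic treatment then gives a barrier that comes to 10.4 kcal/mol in free energy (harmonic, 1 atm) above the minimum at the reactant end of the path at ωB97M-V/def2-TZVP//B3LYP-D3(BJ)/def2-SVP in the gas phase. Counted as a shift, going from electronic energy to free energy (harmonic, 1 atm) at B3LYP-D3(BJ)/def2-SVP in the gas phase raises the barrier, counted from the minimum at the reactant end of the path, by 1.2 kcal/mol.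

B: What about the soft vibrations?

A: The treatment of low modes after Grimme gives each vibration an entropy between that of a harmonic oscillator and that of a free rotor, the closer to the rotor the softer the vibration, while zero-point energy and enthalpy stay harmonic. With it the step has a barrier that comes to 9.9 kcal/mol in free energy (low modes after Grimme, 1 atm) above the minimum at the reactant end of the path at ωB97M-V/def2-TZVP//B3LYP-D3(BJ)/def2-SVP in the gas phase.

B: And the standard state?

A: The harmonic treatment brings a barrier that comes to 10.4 kcal/mol in free energy (harmonic, 1 M) above the minimum at the reactant end of the path at ωB97M-V/def2-TZVP//B3LYP-D3(BJ)/def2-SVP in the gas phase. The treatment after Grimme brings a barrier that comes to 9.9 kcal/mol in free energy (low modes after Grimme, 1 M) above the minimum at the reactant end of the path at ωB97M-V/def2-TZVP//B3LYP-D3(BJ)/def2-SVP in the gas phase.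

B: Now the same structures, other levels.

A: Keeping the structures of the saddle point and of the minima on both sides as B3LYP-D3(BJ)/def2-SVP gave them, the barrier in electronic energy above the minimum at the reactant end of the path in the gas phase is 7.0 kcal/mol at B3LYP-D3(BJ)/def2-SVP, 11.4 kcal/mol at M06-2X/def2-TZVP, 7.2 kcal/mol at PBE0-D3(BJ)/def2-SVP, 9.3 kcal/mol at ωB97X-D/6-311+G(d,p) and 9.2 kcal/mol at ωB97M-V/def2-TZVP.

B: How does each one stand against the level of the geometries?

A: Set against B3LYP-D3(BJ)/def2-SVP, M06-2X/def2-TZVP//B3LYP-D3(BJ)/def2-SVP raises the barrier, counted from the minimum at the reactant end of the path, by 4.4 kcal/mol; both barriers are in electronic energy in the gas phase. In the same comparison, set against B3LYP-D3(BJ)/def2-SVP, PBE0-D3(BJ)/def2-SVP//B3LYP-D3(BJ)/def2-SVP moves the barrier, counted from the minimum at the reactant end of the path, by 0.2 kcal/mol: the two values count as about the same; both barriers are in electronic energy in the gas phase. The third comparison runs this way: set against B3LYP-D3(BJ)/def2-SVP, ωB97X-D/6-311+G(d,p)//B3LYP-D3(BJ)/def2-SVP raises the barrier, counted from the minimum at the reactant end of the path, by 2.3 kcal/mol; both barriers are in electronic energy in the gas phase.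

B: Where does the step lead?

A: The ring closure has a reaction energy that comes to -19.8 kcal/mol in electronic energy between the minima at the two ends of the path at B3LYP-D3(BJ)/def2-SVP in the gas phase. The step has a reaction energy that comes to -24.8 kcal/mol in electronic energy between the minima at the two ends of the path at ωB97M-V/def2-TZVP//B3LYP-D3(BJ)/def2-SVP in the gas phase.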